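What barrier does the step `CC(=O)[C:7]1=[CH:8][C@H:2]2[CH:10]=[C:1](C)[C@@H:6]1[O:11][C:3]2=O>>CC(=O)[c:7]1[cH:6][c:1](C)[cH:10][cH:2][cH:8]1.O=[C:3]=[O:11]` have in two kinds of calculation, and what is to be allowed for on a next step of its class? In the reactant, an acetyl group sits on C7 and a methyl group on C1, and both of these atoms are bonded to C6, which bears a hydrogen and the ring oxygen O11. At the other bridgehead, C2 bears a hydrogen and is bonded to the lactone carbonyl carbon C3 and to C8 and C10, each of which carries a hydrogen. The carbon ring has six members, with double bonds drawn at C8-C7 and C10-C1, and O11 and C3 bridge it between C6 and C2. As drawn, from left to right, this step is a retro-Diels-Alder loss of carbon dioxide from the bicyclic adduct of a 2-pyrone and an alkyne. Two bonds break: C2-C3 and C6-O11. O11-C3 rises to a double bond, and C3 leaves with both of its oxygens as carbon dioxide. What is new in the other product is a benzene ring, in which C2 and C6 each bear one hydrogen and the acetyl group on C7 stands meta to the methyl group on C1. Gas phase, electronic energies, barriers from the reactant at its lowest located minimum; the geometries come from B3LYP-D3(BJ)/def2-SVP. 22.0 kcal/mol at M06-2X/def2-TZVP, 21.6 kcal/mol at ωB97M-V/def2-TZVP: this step's barrier moves by -0.4 kcal/mol between the two. Of its class 357 steps are computed alike: for them that move has a median of -0.4 kcal/mol, and eight of ten lie between -0.7 kcal/mol and -0.1 kcal/mol: this step lies inside that span. For a next step of this class computed alike, add the class's median to its barrier at M06-2X/def2-TZVP and allow 0.3 kcal/mol either way for the barrier at ωB97M-V/def2-TZVP: eight of ten or more of the counted steps lay inside. For this step the sum of 22.0 kcal/mol and the median is 21.6 kcal/mol; the barrier at ωB97M-V/def2-TZVP is 21.6 kcal/mol, 0.0 kcal/mol away, within the allowance; without the median the distance is 0.4 kcal/mol. The 357 steps counted include this step.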